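What actually has to happen to the atoms in this molecule, and what does it cost?

Let us start with the bonds that have to be made and broken in `Clc1cccc(C/[CH:7]=[O+:6]/[BH3-:8])c1>>Clc1cccc(C[CH2:7][O:6][BH2:8])c1`: H8-C7 forms and B8-H8 breaks. The step drawn here, read from left to right, is a hydride shift from boron to carbon in the Lewis adduct of a borane and a carbonyl compound.

Now read the left-hand structure slowly. A six-membered carbon ring carries a chlorine atom and, in the meta position, a methylene group, and that methylene group is joined to C7. C7 bears one hydrogen and is drawn with a double bond to O6, which carries a formal positive charge. O6 is also joined to B8, which carries a formal negative charge and three hydrogens, H8 among them. In the right-hand structure the formal charges are gone. C7 holds two hydrogens, the former H8 among them, and B8 holds two. C7-O6 is drawn double on the left and single on the right, so it drops to a single bond. O6 stays joined to both C7 and B8. H8 starts on B8, and C7 lies two bonds away from B8, through O6. Neither the ring nor the chlorine atom takes part in the bonds named so far.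

Two things are open, then: how high the barrier is, and where the transition state lies on the path. Two conventions come in here. What follows is electronic energy at B3LYP-D3(BJ)/def2-SVP in the gas phase wherever nothing else is named, with each barrier counted from the minimum at the reactant end of the path. By bond order is meant the Wiberg bond order in the IAO basis, by charge the IAO charge.

How high is the barrier for moving H8 from B8 to C7? The calculation gives a barrier in electronic energy above the minimum at the reactant end of the path at B3LYP-D3(BJ)/def2-SVP in the gas phase that comes to 15.3 kcal/mol. Beside it stands a barrier in electronic energy above the minimum at the reactant end of the path at ωB97M-V/def2-TZVP//B3LYP-D3(BJ)/def2-SVP in the gas phase that comes to 13.5 kcal/mol.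

Where does the transition state lie? The transition state lies at 1% of the stretch of the path in which the bonds change. And how far have the bond changes come at that point? Judged by how far the bond changes have come at the transition state, 5% on average (under 40% early, over 60% late), the transition state is early; the per cent of the stretch says where it lies on the way, which is another measure. As for the shape of the path, along the path the bonds change in one stage.

Now look at H8 and its distances to C7 and B8. 1% into the stretch of the path in which the bonds change, the electronic energy at B3LYP-D3(BJ)/def2-SVP in the gas phase stands at 15.3 kcal/mol above the minimum at the reactant end of the path; H8-C7 is 2.12 Å long (bond order 0.05), B8-H8 is 1.24 Å long (0.89). Keep your eye on H8, C7 and B8. 76% into that stretch the energy stands at -12.5 kcal/mol; H8-C7 is 1.13 Å long (bond order 0.80), B8-H8 is 1.77 Å long (0.11).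

At 76% of that stretch the path is not yet at its end: the energy there lies 26.2 kcal/mol above the minimum at the product end of the path. The step has a reaction energy of -38.7 kcal/mol in electronic energy between the minima at the two ends of the path at B3LYP-D3(BJ)/def2-SVP in the gas phase.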